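Two carbon-carbon bonds have to be made when `O=[C:3]=[C:4](F)F` meets `C[C:8]#[C:5]c1ccoc1`. In the fluorinated molecule the carbons in play are C3, the carbonyl carbon, and C4, which carries both fluorines. In the alkyne they are C5, which carries the furan ring, and C8, which carries the methyl group. Each of the two carbons of the one molecule has to bond to a carbon of the other, and that can be done in two ways.

On the heavier-group carbon to carbonyl carbon path, drawn as `O=[C:3]=[C:4](F)F.C[C:8]#[C:5]c1ccoc1>>C[C:8]1=[C:5](c2ccoc2)[C:3](=O)[C:4]1(F)F`, C3-C5 forms and C4-C8 forms, and the product is `CC1=C(c2ccoc2)C(=O)C1(F)F`. On the lighter-group carbon to carbonyl carbon path, drawn as `O=[C:3]=[C:4](F)F.C[C:8]#[C:5]c1ccoc1>>C[C:8]1=[C:5](c2ccoc2)[C:4](F)(F)[C:3]1=O`, C4-C5 forms and C3-C8 forms, and the product is `C[C:8]1=[C:5](c2ccoc2)[C:4](F)(F)[C:3]1=O`. On both paths C4-C3 drops to a single bond and the triple bond C5-C8 drops to a double bond.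

Both products hold a four-membered ring with a ketone in it, and the two fluorines stay on one ring carbon next to the carbonyl. The difference lies in the other two ring carbons. In the ring from the heavier-group path, the carbon next to the carbonyl carries the furan ring, and the carbon carrying the methyl group sits next to the two fluorines. In the ring from the lighter-group path, those two places are swapped.

A chemist who wants one of these two ketones has a few plain questions. How far has each new bond come at the transition state? How high is each barrier? Do the two products differ in energy?

Start with the progress of the new bonds, where the bond orders are of Wiberg's kind, in the IAO basis, at B3LYP-D3(BJ)/def2-SVP. Take the heavier-group carbon to carbonyl carbon path. C3-C5 stands at 37% of its change in bond order at the transition state of the heavier-group carbon to carbonyl carbon path, and C4-C8 stands at 8% of its change in bond order. On average the two forming bonds stand at 22% of their change in bond order. Now the same count on the lighter-group carbon to carbonyl carbon path. C3-C8 stands at 29% of its change in bond order at the transition state of the lighter-group carbon to carbonyl carbon path, and C4-C5 stands at 5% of its change in bond order. On average the two forming bonds stand at 17% of their change in bond order.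

The next thing to ask is what it takes to reach these two transition states. The level is ωB97M-V/def2-TZVP//B3LYP-D3(BJ)/def2-SVP in the gas phase, the energies are given in electronic energy and a barrier is counted from the separated molecules, unless something else is named. Both paths start from the same two molecules. From the heavier-group carbon to carbonyl carbon path to the lighter-group carbon to carbonyl carbon path the barrier in electronic energy above the separated molecules at ωB97M-V/def2-TZVP//B3LYP-D3(BJ)/def2-SVP in the gas phase goes down by 2.0 kcal/mol, from 5.3 kcal/mol to 3.3 kcal/mol. On that comparison, the lighter-group carbon to carbonyl carbon path is favoured over the heavier-group carbon to carbonyl carbon path, of the paths computed.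

How do the two transition states compare? One measure is how evenly the two new bonds move along on each path. The synchronicity at the transition state of the lighter-group carbon to carbonyl carbon path, 0.28, is smaller than that at the transition state of the heavier-group carbon to carbonyl carbon path, 0.35. Which bond has come further on each path? At the transition state of the heavier-group carbon to carbonyl carbon path, C3-C5 is further along than C4-C8. At the transition state of the lighter-group carbon to carbonyl carbon path, C3-C8 is further along than C4-C5. And where do these structures stand on the way from the starting molecules to the ring? The transition state is early in both paths.

That leaves the two ring products. Do they differ in energy? The reaction energy in electronic energy between the separate, relaxed molecules of the two sides at ωB97M-V/def2-TZVP//B3LYP-D3(BJ)/def2-SVP in the gas phase on the heavier-group carbon to carbonyl carbon path, -76.6 kcal/mol, and that on the lighter-group carbon to carbonyl carbon path, -76.6 kcal/mol, are about the same.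

A last question: how do the barriers look from the geometry calculation itself? The barrier in electronic energy above the separated molecules at B3LYP-D3(BJ)/def2-SVP in the gas phase on the lighter-group carbon to carbonyl carbon path, -1.8 kcal/mol, is lower than that on the heavier-group carbon to carbonyl carbon path, 1.0 kcal/mol.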